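`N#Cc1ccc([N:1]=[N+:6]=[N-:5])cc1.C1[CH:4]=[CH:3]1`

How far along its path does the saddle point of this step lie, and where does that place the step among the steps of its class?

The ring of atoms in which the bonds change holds five atoms at the saddle point, N1, N6, N5, C3 and C4, and the reaction as drawn is `N#Cc1ccc([N:1]=[N+:6]=[N-:5])cc1.C1[CH:4]=[CH:3]1>>N#Cc1ccc([N:1]2[N:6]=[N:5][C@@H:3]3C[C@H:4]23)cc1`. As drawn, from left to right, this step is a 1,3-dipolar cycloaddition of an azide to an alkene.

The azide is a chain of three nitrogen atoms. N1 is the end joined to a benzene ring, N6 is the middle atom with a formal plus charge, and N5 is the free end with a formal minus charge. The benzene ring carries a cyano group at the para position to N1, and N1 thus bears a para-cyanophenyl group. N6 and N5 carry no substituent.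

The alkene is cyclopropene, a three-membered ring of C3, C4 and a methylene carbon, with C3 and C4 as the two ends of the double bond. Each of C3 and C4 bears one hydrogen, and each is bonded to the methylene carbon, which stands next to both reacting carbons. The two ends of the alkene are drawn alike. The two ends of the azide are drawn unlike: N1 bears the aryl group, and N5 bears nothing.

Two bonds form. N1-C4 joins the substituted end of the azide to one alkene carbon, and N5-C3 joins its free end to the other. C4-C3 drops to a single bond and stays in the three-membered ring. N1-N6 drops to a single bond. N6-N5 is drawn as a double bond on both sides of the arrow. No bond breaks as drawn, and the product shows no formal charges.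

In the product, N1, N6, N5, C3 and C4 make up one ring, which shares C3-C4 with the three-membered ring. N1 is bonded to the benzene ring, N6 and C4. C3 and C4 are drawn as stereocentres, each with its hydrogen and the methylene carbon. The path runs from the saddle point down to both ends.

A bond's progress is the share made of its change in Wiberg bond order from end to end of the path; the energies, electronic, in the gas phase, at B3LYP-D3(BJ)/def2-SVP, count from the complex of the two partners. The barrier comes to 13.0 kcal/mol, the reaction energy to -50.2 kcal/mol. The saddle point in numbers: N1-C4 2.28 Å (bond order 0.24) and N5-C3 2.21 Å (bond order 0.28). On the mean the two forming bonds have come 25% of their way at the saddle point; the 434 steps of its class computed alike show a median of 35%, eight of ten between 26% and 39%: this step lies at the lower edge of that span. These steps split at their median reaction energy, -21.0 kcal/mol: the more downhill half has its saddle points at a median of 34%, the other half at 37%: in this class the bonds have come less far at the saddle points of the more downhill steps; this step is of the more downhill half. Taken class by class, 87 classes computed alike: the classes' saddle points lie at a median of 27% in the third with the most downhill median reaction energies (-107.9 kcal/mol to -31.5 kcal/mol), 39% in the middle third, 51% in the third at the uphill end (-9.5 kcal/mol to +39.7 kcal/mol); this step's class, at -21.0 kcal/mol, belongs to the middle third; for related steps textbooks know this direction, the more downhill the earlier the saddle point, as the Hammond postulate.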